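The case under discussion is drawn as `CS[CH:1]=[C:4]=O.Fc1cc(F)cc([CH:9]=[O:8])c1>>CS[C@H:1]1[C:4](=O)[O:8][C@@H:9]1c1cc(F)cc(F)c1`, and the groups on its reacting atoms can be read from that line. A methylthio group sits on C1 through its sulfur atom, beside one hydrogen; C1 is doubly bonded to C4, which carries a terminal oxygen atom by a second double bond. C9 is an aldehyde carbon: it bears one hydrogen, is doubly bonded to O8, and is attached to a phenyl ring with two fluorine atoms, each meta to C9. As drawn, from left to right, this step is a [2+2] cycloaddition of a ketene with a carbonyl compound to a beta-lactone.

The left side holds two separate molecules: the ketene with its methylthio substituent, and the aldehyde, a difluorinated benzaldehyde. The right side holds a single molecule, the beta-lactone, whose four-membered ring consists of C1, C4, O8 and C9. Two bonds are new on the product side. C1-C9 forms between the sulfur-bearing carbon and the aldehyde carbon, and C4-O8 forms between the central carbon of the ketene and the aldehyde oxygen. C1-C4 drops to a single bond, and C9-O8 drops to a single bond. In the ketene, C4 has two neighbours, C1 and its oxygen; in the product it has three, C1, O8 and a carbonyl oxygen outside the ring. C1 and C9 each carry four different groups in the product, and the drawing specifies the configuration at both.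

Only the level of the energy changes: the geometries are those of B3LYP-D3(BJ)/def2-SVP; each reaction energy is taken between the separate, relaxed molecules of the two sides; electronic energies in the gas phase are used throughout. This step's reaction energy reads -21.7 kcal/mol at B3LYP/def2-SVP and -28.2 kcal/mol at B3LYP-D3(BJ)/def2-SVP: the reaction energy shifts by -6.5 kcal/mol. For this class (383 counted steps), the median shift is -5.6 kcal/mol and eight of ten fall between -7.2 kcal/mol and -4.3 kcal/mol; among those counted, this step lies inside that span. For a further step in this class, the estimate of the reaction energy at B3LYP-D3(BJ)/def2-SVP is the value at B3LYP/def2-SVP less 5.6 kcal/mol, allowing 1.6 kcal/mol (how far the span above reaches from its median); it is the shift's spread that the margin measures: how near either level comes to the true value is another matter. On this step: -21.7 kcal/mol less 5.6 kcal/mol gives -27.3 kcal/mol; the value computed at B3LYP-D3(BJ)/def2-SVP is -28.2 kcal/mol; the difference, 0.9 kcal/mol, is inside the margin.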